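In `C1CC1[N+:4](=[CH2:8])[O-:9].C1COC(C[C:1]#[CH:7])O1>>C1COC(C[C:1]2=[CH:7][O:9][N:4](C3CC3)[CH2:8]2)O1` the bonds to be made are C8-C1 and O9-C7. C8-N4 drops to a single bond, and C1-C7 drops to a double bond. In the first molecule N4 carries a formal positive charge and O9 a formal negative charge; N4 also bears a cyclopropyl group, and C8 is a methylene end. In the second molecule C7 is the terminal carbon of the triple bond and still holds its hydrogen, while C1 bears a methylene link to a five-membered ring with two oxygens. C8 joins C1 and O9 joins C7, so the drawn product has a new five-membered ring running through C1, C7, O9, N4 and C8. The step drawn here, read from left to right, is a 1,3-dipolar cycloaddition of a nitrone to an alkyne.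

The saddle point and the minima on both sides were optimised at B3LYP-D3(BJ)/def2-SVP, and every other level named below is a single point on those geometries. At the saddle point the reacting atoms form a ring of five atoms. How high does that saddle point stand above the separated molecules, and how much energy does the whole step release? What does each further level give for these two quantities? The level is B3LYP-D3(BJ)/def2-SVP in the gas phase, the energies are given in electronic energy and a barrier is counted from the separated molecules, unless something else is named.

For the saddle point the calculation finds an 8.6 kcal/mol barrier at B3LYP-D3(BJ)/def2-SVP in the gas phase, in electronic energy, above the separated molecules. The step as a whole comes out with a -50.6 kcal/mol reaction energy at B3LYP-D3(BJ)/def2-SVP in the gas phase, in electronic energy, between the separate, relaxed molecules of the two sides.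

The next level keeps the basis set of the optimisation and replaces the functional. Its single point returns an 11.1 kcal/mol barrier at ωB97X-D/def2-SVP//B3LYP-D3(BJ)/def2-SVP in the gas phase, in electronic energy, above the separated molecules. For the whole step it yields a -55.9 kcal/mol reaction energy at ωB97X-D/def2-SVP//B3LYP-D3(BJ)/def2-SVP in the gas phase, in electronic energy, between the separate, relaxed molecules of the two sides. Set against B3LYP-D3(BJ)/def2-SVP, ωB97X-D/def2-SVP//B3LYP-D3(BJ)/def2-SVP raises the barrier, counted from the separated molecules, by 2.5 kcal/mol; both barriers are in electronic energy in the gas phase.

Then the functional stays and the basis set is exchanged. The saddle point now carries a 14.4 kcal/mol barrier at ωB97X-D/6-311+G(d,p)//B3LYP-D3(BJ)/def2-SVP in the gas phase, in electronic energy, above the separated molecules. The two sides of the step are separated by a -49.8 kcal/mol reaction energy at ωB97X-D/6-311+G(d,p)//B3LYP-D3(BJ)/def2-SVP in the gas phase, in electronic energy, between the separate, relaxed molecules of the two sides. Set against B3LYP-D3(BJ)/def2-SVP, ωB97X-D/6-311+G(d,p)//B3LYP-D3(BJ)/def2-SVP raises the barrier, counted from the separated molecules, by 5.8 kcal/mol; both barriers are in electronic energy in the gas phase.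

The remaining level brings in another functional and another basis set at once. Its single point returns an 11.7 kcal/mol barrier at PBE0-D3(BJ)/def2-TZVP//B3LYP-D3(BJ)/def2-SVP in the gas phase, in electronic energy, above the separated molecules. For the whole step it yields a -52.6 kcal/mol reaction energy at PBE0-D3(BJ)/def2-TZVP//B3LYP-D3(BJ)/def2-SVP in the gas phase, in electronic energy, between the separate, relaxed molecules of the two sides. Set against B3LYP-D3(BJ)/def2-SVP, PBE0-D3(BJ)/def2-TZVP//B3LYP-D3(BJ)/def2-SVP raises the barrier, counted from the separated molecules, by 3.1 kcal/mol; both barriers are in electronic energy in the gas phase.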